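`CC[C:1]#[N+:2][N-:9]C.Fc1ccc([C:3]#[CH:6])cc1>>CC[c:1]1[n:2][n:9](C)[c:3](-c2ccc(F)cc2)[cH:6]1`

`CC[C:1]#[N+:2][N-:9]C.CC(C)(C)[C:3]#[CH:6]>>CC[c:1]1[n:2][n:9](C)[c:3](C(C)(C)C)[cH:6]1`

Each of the two reactions drawn here, read from left to right, is a 1,3-dipolar cycloaddition of a nitrile imine to an alkyne.

One group differs between the two structures: the substituent on C3, a 4-fluorophenyl ring in the 4-fluorophenyl member and a tert-butyl group in the tert-butyl member. Everything else is shared. One reactant is the same nitrile imine in both: C1 carries an ethyl group and is triple-bonded to N2, which has the formal positive charge; N2 is bonded to N9, which has the formal negative charge and carries a methyl group. The other reactant is a terminal alkyne, C3 triple-bonded to C6, with a hydrogen on C6.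

Bond changes, the same for both members: C1-C6 forms and N9-C3 forms. These two new bonds join the ends of the nitrile imine to the ends of the alkyne. Nothing is drawn as breaking. C1-N2 and C6-C3, triple bonds in the reactants, end up as bonds of the new ring.

The varied group sits directly on C3, an atom of the new bond N9-C3. In the 4-fluorophenyl member, the fluorine is further off, on the ring carbon opposite the one attached to C3.

Each product is a pyrazole, a ring of five atoms: C1, N2, N9, C3 and C6. It has ethyl on C1, methyl on N9, hydrogen on C6 and the varied group on C3.

The level and the medium stay the same throughout: B3LYP-D3(BJ)/def2-SVP, in the gas phase; each structure is optimised at B3LYP-D3(BJ)/def2-SVP, and the harmonic frequencies are computed on it at the same level; the zero of both barriers is the separated molecules; which barrier is the lower is said only for gaps over 1.0 kcal/mol; for the free energies every molecule counts as an ideal gas at 1 atm and 298.15 K; the free energy, unlike the electronic energy, counts that two separate molecules give up free motion to reach one saddle point.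

The 4-fluorophenyl member comes to a barrier of 2.2 kcal/mol in electronic energy, the tert-butyl member to one of 4.6 kcal/mol: the two lie 2.4 kcal/mol apart, and the 4-fluorophenyl member has the lower barrier.

In free energy, the 4-fluorophenyl member has a barrier of 13.7 kcal/mol and the tert-butyl member one of 17.1 kcal/mol; the 4-fluorophenyl member's is the lower by 3.4 kcal/mol.

Between electronic energy and free energy the two barriers move by +11.5 kcal/mol (the 4-fluorophenyl member) and +12.5 kcal/mol (the tert-butyl member): the gap (the tert-butyl member's barrier less the 4-fluorophenyl member's) goes from +2.4 kcal/mol to +3.4 kcal/mol and so moves by 1.0 kcal/mol.

Over 59 counted pairs, made of 82 reactions of this class, the sizes of the moves have these medians: 12.1 kcal/mol for a barrier, 0.5 kcal/mol for a gap; for eight of ten gaps the move is 0.8 kcal/mol or less; counted over the 28 pairs whose gap is called in electronic energy: the same order in free energy in 20, the other order in none, too close to call in 8; the count takes in this pair too.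

When a further pair of the class is taken up, take the gap in electronic energy as the estimate of the gap in free energy, usually to within 0.8 kcal/mol; a barrier by itself moves by 12.1 kcal/mol in the median, at least twice as far as a gap (0.5 kcal/mol); what is counted is what the change of the kind of energy does to a pair's gap, not the error of the harmonic treatment.

This pair's own move of the gap, 1.0 kcal/mol, lies beyond the 0.8 kcal/mol that covers eight cases of ten; the pair's order holds: the 4-fluorophenyl member has the lower barrier in electronic energy and in free energy.

How often such an estimate holds was counted on some computed cases of the class; for further cases it may hold less often.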